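`CC[C:4](C1CC1)=[O+:7][BH-:1](C)C`

Reading the drawing first: C4 carries an ethyl group and a cyclopropyl ring and is double-bonded to O7, and O7 is bonded to B1, which carries two methyl groups and H1: `CC[C:4](C1CC1)=[O+:7][BH-:1](C)C>>CC[C@@H:4](C1CC1)[O:7][B:1](C)C`. The reactant is ethyl cyclopropyl ketone with its oxygen bound to the boron of dimethylborane, drawn with a formal plus charge on O7 and a formal minus charge on B1. C4 is the carbonyl carbon, with three neighbours and no hydrogen of its own. H1 is the only hydrogen on boron, and the atoms B1, O7 and C4 form a chain with H1 at its boron end. H1 moves from one end of that chain to the other: H1-C4 forms and B1-H1 breaks in the same step, and C4-O7 drops to a single bond. The product is a neutral molecule with no formal charges: C4 now bears the former H1 and is a stereocentre, drawn with a defined configuration, O7 is a singly bonded oxygen between C4 and B1, and B1 now has three neighbours.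

For this reaction's class there is a card (the numbers of one class's reactions, counted together), made from 33 reactions that we computed ourselves; as drawn, each is a hydride shift from boron to carbon in the Lewis adduct of a borane and a carbonyl compound; all of them start from the adduct of an aldehyde whose formyl group stands on a saturated carbon or an aromatic ring, or a ketone, and borane or dimethylborane, and have their barrier counted from that adduct, not from the free reactants. All energies here are electronic, at ωB97M-V/def2-TZVP//B3LYP-D3(BJ)/def2-SVP in the gas phase, and a barrier is measured from the minimum at the reactant end of the path. From 10.3 kcal/mol to 14.2 kcal/mol run the middle eight tenths of the card's barriers; the median of all is 13.2 kcal/mol. For a member left out, the estimate by the others' median lies 1.3 kcal/mol from its calculated barrier on the mean; it comes within two kcal/mol for 82% of the members. For this reaction the estimate, the median of the other members, is 13.1 kcal/mol. Computed, this reaction's barrier comes to 13.2 kcal/mol. That lies inside the span of the card's middle eight tenths. The estimate came out 0.1 kcal/mol too low, a miss smaller than the card's mean error of 1.3 kcal/mol. At the saddle point, eight of ten of the card's reactions show H1-C4 at 1.92 Å to 2.11 Å; estimate 1.99 Å, calculation 1.94 Å; eight of ten of the card's reactions show B1-H1 at 1.24 Å to 1.26 Å; estimate 1.25 Å, calculation 1.27 Å.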